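Let's start with the groups at the reacting atoms, which you can read straight off the drawing: `CC/[CH:7]=[N+:8](/C)[O-:1].C1CC1[C:2]#[CH:3]>>CC[C@H:7]1[N:8](C)[O:1][C:2](C2CC2)=[CH:3]1`. The step drawn here, read from left to right, is a 1,3-dipolar cycloaddition of a nitrone to an alkyne. What sits on the nitrone carbon? C7 carries an ethyl group and one hydrogen, and a double bond joins it to N8. N8 carries a methyl group and a formal positive charge, and its neighbour O1 carries a formal negative charge. And the alkyne? C2 bears a cyclopropyl group, C3 bears one hydrogen, and a triple bond joins the two. Which alkyne carbon meets which end of the nitrone? The terminal C3 meets C7, and the new bond C7-C3 forms; C2 meets the oxygen, and the new bond O1-C2 forms. C7-N8 drops to a single bond. C3-C2, triple in the alkyne, is a double bond in the product `CC[C@@H:7]1[CH:3]=[C:2](C2CC2)[O:1][N:8]1C`. That product is a five-membered ring running N8, O1, C2, C3, C7, and it has no formal charges. You will also see that C7 is a stereocentre there, drawn with one configuration. The level is B3LYP-D3(BJ)/def2-SVP throughout, and the kind of energy is electronic; each barrier stands above the separated molecules; the structures are the gas-phase ones throughout, and a solvent model is laid on them in single-point calculations. From the gas phase to a conductor-like polarizable continuum model of toluene this step's barrier goes from 9.4 kcal/mol to 11.5 kcal/mol, and the shift is +2.1 kcal/mol. With 474 steps of this class counted, the median of the shifts is +2.1 kcal/mol, and +1.3 kcal/mol to +2.7 kcal/mol is the span of eight in ten; this step belongs to those counted and lies within that span. If a further step of this class is in question, add 2.1 kcal/mol to the value in the gas phase, and the result estimates that step's barrier in the conductor-like model of toluene, the margin being 0.8 kcal/mol, the span's greatest distance from the median; the margin speaks of the shift alone and leaves open whether the continuum model is right. Put to this step, the rule gives 9.4 kcal/mol plus 2.1 kcal/mol, or 11.5 kcal/mol: to the tenth the barrier computed in the conductor-like model of toluene; had nothing been added, 2.1 kcal/mol would lie between the two.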